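How high is the barrier of this step, `O=CC/C(=C\CC[C@@H]1[C@]2(C)[C@@H](CC[C@@H]1[CH:10]=[O:2])C(C)(CCC2)C)C=O.[N:9]1(CCC[C@H]1[C:11]([OH:7])=O)/[CH:4]=[CH:5]/C>>[OH:2][C@H:10]([C@@H]1[C@H](CC/C=C(/C=O)CC=O)[C@@]2(C)CCCC([C@@H]2CC1)(C)C)[C@H:5](/[CH:4]=[N+:9]1/CCC[C@H]1[C:11]([O-:7])=O)C`, and what does that one number mean?

Take the bonds that have to change, and read them off the labels. C10-C5 forms and O2-H7 forms, while H7-O7 breaks. So C5 of the propanal proline enamine becomes bonded to the aldehyde carbon C10 of the substrate, and H7, which sits on O7 in the reactant, sits on O2 in the product. In the product C4-C5 becomes a single bond, N9-C4 turns into a double bond and C10-O2 becomes single. N9 bears a formal positive charge there, and O7 a formal negative charge. What happens here is an addition of a proline enamine to an aldehyde.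

Three questions are open. How high does the barrier lie? What becomes of that height in another kind of energy? From where is it counted?

Let us fix one setting for the moment: the zero is the isolated molecules, in gas-phase electronic energy, where nothing else is named. OrbMol v2 (a neural network potential) supplied both geometries and energies. This step has a barrier that comes to 6.8 kcal/mol above the separate molecules, in electronic energy. The path was followed from one initial conformer.

The same saddle point carries other numbers too, so turn to the kind of energy. The free energy used here treats its low modes after Grimme: each vibration has an entropy between that of a harmonic oscillator and that of a free rotor, the softer the vibration the closer to the rotor, and zero-point energy and enthalpy stay harmonic. Free energy (Grimme's treatment of low modes, 298 K, 1 atm) instead of electronic energy lifts the barrier counted from the separate molecules by 17.0 kcal/mol. The step then has a barrier that comes to 23.8 kcal/mol above the separated molecules, in free energy.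

From where is the barrier counted: from the two molecules apart, or from the pair they make when they meet? Counting from the complex of the two partners instead of the isolated molecules adds 9.6 kcal/mol to the electronic barrier. The step then shows a barrier that comes to 16.4 kcal/mol above the two partners' complex, in electronic energy. Beside it stands a barrier that comes to 18.1 kcal/mol above the complex of both partners, in free energy.

And what does the step deliver? This step has a reaction energy that comes to -2.6 kcal/mol from the first minimum to the last (a count that starts at the reactant complex), in electronic energy. The potential approximates ωB97M-V/def2-TZVPD. The energy of the saddle point was lowered by three tenths of a kcal/mol, a correction fitted to DFT on like steps.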